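`Cl[C:4]1=[CH:5][CH:2]=[CH:9]CC1.O=[N+]([O-])[C:8]#[C:1]C(F)(F)F>>O=[N+]([O-])[C:8]1=[C:1](C(F)(F)F)[C@H:9]2CC[C@:4]1(Cl)[CH:5]=[CH:2]2`

`N#C[C:4]1=[CH:5][CH:2]=[CH:9]CC1.O=[N+]([O-])[C:8]#[C:1]C(F)(F)F>>N#C[C@:4]12CC[C@H:9]([CH:2]=[CH:5]1)[C:1](C(F)(F)F)=[C:8]2[N+](=O)[O-]`

Read from left to right, both reactions drawn here are of one class: each is a Diels-Alder reaction with an alkyne as the dienophile.

The chloro member and the cyano member differ at one position: C4 carries a chlorine atom in the chloro member and a cyano group in the cyano member. In each member, C4 belongs to a six-membered carbon ring that holds the conjugated diene, with double bonds C4-C5 and C2-C9 joined through the single bond C5-C2. The two remaining ring atoms are methylene groups that link C9 back to C4. The partner is the same alkyne in both reactions, with the triple bond C8-C1; C8 bears a nitro group and C1 bears a trifluoromethyl group. In each reaction two bonds form, C4-C8 and C9-C1, and no bond breaks. C4-C5 drops to a single bond, C2-C9 drops to a single bond, C5-C2 rises to a double bond, and C8-C1 drops to a double bond. The changed group sits directly on an atom that gains a bond: C4, one end of the diene, bonds to the nitro-bearing C8, while C9, the other end, bonds to C1. Each product is bicyclic, with C4 and C9 as bridgeheads linked by three two-carbon bridges: the methylene pair, C5-C2 and C8-C1. The chlorine atom or cyano group stays on the bridgehead C4.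

Both levels use one set of geometries, optimised at B3LYP-D3(BJ)/def2-SVP; the kind of energy and the medium stay the same throughout: electronic energy, in the gas phase; gaps of 1.0 kcal/mol or less are left uncalled; the zero of both barriers is the separated molecules.

At M06-2X/def2-TZVP the calculation gives 7.1 kcal/mol for the chloro member and 11.1 kcal/mol for the cyano member: the two lie 4.0 kcal/mol apart, and the chloro member has the lower barrier.

The barriers at ωB97M-V/def2-TZVP are 8.9 kcal/mol for the chloro member and 11.3 kcal/mol for the cyano member: the chloro member has the lower barrier, by 2.4 kcal/mol.

The change from M06-2X/def2-TZVP to ωB97M-V/def2-TZVP moves the chloro member's barrier by +1.8 kcal/mol and the cyano member's by +0.2 kcal/mol; the gap between the two, counted as the cyano member's barrier less the chloro member's, changes from +4.0 kcal/mol to +2.4 kcal/mol, by 1.6 kcal/mol.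

Across 110 counted pairs of 154 reactions in this class, a gap moves by 0.2 kcal/mol in the median where a barrier moves by 0.3 kcal/mol (sizes alone), and by 0.3 kcal/mol or less in eight pairs of ten; taken over the 68 pairs whose gap is called at M06-2X/def2-TZVP: the same order at ωB97M-V/def2-TZVP in 65, the other order in none, too close to call in 3; this pair is one of those counted.

When a further pair of the class is taken up, the gap at M06-2X/def2-TZVP stands for the gap at ωB97M-V/def2-TZVP, give or take 0.3 kcal/mol in eight cases of ten; a single barrier moves further, though by less than twice as much: 0.3 kcal/mol in the median against 0.2 kcal/mol; how true either level is lies outside these numbers.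

Worked on this pair: a move of 1.6 kcal/mol, beyond the allowance of 0.3 kcal/mol; the chloro member has the lower barrier at M06-2X/def2-TZVP and at ωB97M-V/def2-TZVP alike: the order holds.

How often such an estimate holds was counted on some computed cases of the class; for further cases it may hold less often.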